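`Fc1c(F)c(F)c([C:9]#[C:4][CH2:6][B:5]2OCCO2)c(F)c1F.[CH2:3]=[O:7]>>Fc1c(F)c(F)c([C:9](=[C:4]=[CH2:6])[CH2:3][O:7][B:5]2OCCO2)c(F)c1F`

`C1COC([C:9]#[C:4][CH2:6][B:5]2OCCO2)O1.[CH2:3]=[O:7]>>C1COC([C:9](=[C:4]=[CH2:6])[CH2:3][O:7][B:5]2OCCO2)O1`

One class holds both reactions shown: taken from left to right as drawn, either one is a propargylboration of an aldehyde, in which the far end of the triple bond takes the carbonyl carbon over a ring of six.

One change between the two structures: the group on C9. The pentafluorophenyl member has a pentafluorophenyl ring there, six carbons carrying five fluorines. The 1,3-dioxolan-2-yl member has a five-membered 1,3-dioxolan-2-yl ring there, attached through the carbon between its two oxygens.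

Left-hand side, both members: two molecules. One is the alkyne, with C9 triple-bonded to C4, C4 bonded to the methylene carbon C6, and C6 bonded to B5, the boron of a five-membered ring that holds two oxygens and two carbons. The other is formaldehyde, with C3 double-bonded to O7.

Right-hand side, both members: one molecule, an allene along C9, C4 and C6. C9 also carries C3, C3 carries O7, and O7 carries B5.

New on the right: C9-C3 forms and B5-O7 forms. Gone: C6-B5 breaks. O7-C3 drops to a single bond, C9-C4 drops to a double bond, and C4-C6 rises to a double bond.

Where the changed group sits: directly on C9 on both sides, so on an atom whose bonds change. On the left, C9 has the group and C4 as neighbours; on the right, it has the group, C4 and C3. C6 and B5 lie further off along the chain.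

Right-hand side less left-hand side, taken between the separate, relaxed molecules of the two sides: that is either member's reaction energy; at neither level is a structure relaxed again: reactants and products stand as optimised at B3LYP-D3(BJ)/def2-SVP; neither the kind of energy nor the medium changes: each number is an electronic reaction energy in the gas phase; lower means further towards the negative; at 1.0 kcal/mol or less apart, two reaction energies are too close to call.

The pentafluorophenyl member has a reaction energy of -48.7 kcal/mol at B3LYP-D3(BJ)/def2-SVP, the 1,3-dioxolan-2-yl member one of -52.0 kcal/mol; the 1,3-dioxolan-2-yl member's reaction energy is the lower of the two, by 3.3 kcal/mol.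

At ωB97M-V/def2-TZVP the pentafluorophenyl member shows a reaction energy of -45.1 kcal/mol, the 1,3-dioxolan-2-yl member one of -48.0 kcal/mol; the 1,3-dioxolan-2-yl member's reaction energy is the lower of the two, by 2.9 kcal/mol.

On paper, the 1,3-dioxolan-2-yl member's reaction forwards and the pentafluorophenyl member's backwards add up to an exchange, whose energy is the 1,3-dioxolan-2-yl member's reaction energy less the pentafluorophenyl member's.

Putting ωB97M-V/def2-TZVP in place of B3LYP-D3(BJ)/def2-SVP shifts the pentafluorophenyl member's reaction energy by +3.6 kcal/mol and the 1,3-dioxolan-2-yl member's by +4.0 kcal/mol; that takes the difference from -3.3 kcal/mol to -2.9 kcal/mol: a change of 0.4 kcal/mol.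

From 41 reactions of this class 37 pairs were formed and counted: by size, reaction energies shift by 3.8 kcal/mol in the median and differences change by 0.5 kcal/mol; eight in ten differences change by no more than 1.5 kcal/mol; ranking is possible at B3LYP-D3(BJ)/def2-SVP for 26 pairs: at ωB97M-V/def2-TZVP the ranking comes out the same in 24, opposite in none, too close to call in 2; this pair was itself counted for the class.

On a further pair from this class, take the difference as it stands at B3LYP-D3(BJ)/def2-SVP and use that value at ωB97M-V/def2-TZVP: eight pairs out of ten stay within 1.5 kcal/mol; the lower member stays the lower in 24 of 26 pairs that can be ranked; for a single reaction energy the median shift is 3.8 kcal/mol: at least twice a difference's 0.5 kcal/mol; agreement between the two settings is counted; the accuracy of either level is a separate matter.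

Held against that rule, this pair's difference changes by 0.4 kcal/mol, within the rule's 1.5 kcal/mol; at B3LYP-D3(BJ)/def2-SVP as at ωB97M-V/def2-TZVP, the lower reaction energy belongs to the 1,3-dioxolan-2-yl member.

How often such an estimate holds was counted on some computed cases of the class; for further cases it may hold less often.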